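`[c:10]1(-[c:2]2[c:8]3c(ccc[cH:6]3)cc[c:3]2[O:4]C(=O)N(CC)CC)[c:9]2c(ccc[n:7]2)cc[cH:1]1`

Start with the neighbours of the join in this molecule, a diethyl carbamate on a naphthalene and a quinoline whose ring nitrogen N7 sits beside C9: `[c:10]1(-[c:2]2[c:8]3c(ccc[cH:6]3)cc[c:3]2[O:4]C(=O)N(CC)CC)[c:9]2c(ccc[n:7]2)cc[cH:1]1`

The moving part is C2-C10, the single bond that ties the naphthalene to the quinoline. Around C2-C10, C3 bears a carbamate oxygen, C8 belongs to a fused ring, C9 belongs to a fused ring and C1 bears a hydrogen. No bond forms or breaks: this is the passage of two linked aromatic rings through a common plane. Going through the plane brings C3 past C1 and C8 past C9. The neural network potential OrbMol v2 yielded energies and geometries.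

The forecaster, shown only the drawing and the motion, saw contacts on every flank of C2-C10 and judged that the resting form sat nearly square, with the oxygen and the fused rings pushing that way and little gain from conjugation on offer. It allowed a small lean off square, with the carbamate tilting over the quinoline face. The passage through the plane looked like the kinder choice for this molecule, pairing O4 with H1 and H6 with N7. The nitrogen carried no peri hydrogen, only a lone pair, so H6 seemed able to slip past with mild repulsion and perhaps a weak attraction, sparing the peri-against-peri collision of an all-carbon binaphthyl. O4 against H1 looked moderate, since the carbamate could turn aside and leave only the oxygen's own size to pass. The remaining strain was put down to both rings bending, C2-C10 stretching and the angles splaying outward in a twisted, non-flat top. The forecaster settled on a barrier at or a little under that of plain binaphthyl.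

Here is what came out of the calculation. Barriers count from the starting minimum, as gas-phase electronic energy. The profile holds a climb of 33.9 kcal/mol to the saddle point and a barrier of 32.8 kcal/mol for the way back. The path was traced from a single starting conformer. The guess of 21.0 kcal/mol for the barrier proved 12.9 kcal/mol too low. The end lies 1.1 kcal/mol above the start.

Next comes the shape along the path. In the starting form the twist of one ring against the other is about 90°, at the top of the barrier 14°, in the final form about 70°. On the twist at the start the forecaster named 83°, which is about 7° too narrow. The torsion C3-C2-C10-C9 measures 172° at the top of the barrier.

Now take each edge of the molecule in turn, starting on the carbamate side. Where C3 passes C1, the nearest approach is O4···H1 at 2.05 Å. Then go to the other edge. At the top of the barrier, where C8 meets C9, H6···N7 is down to 2.15 Å. The framework around the join deserves a look too. C2-C10 is 1.49 Å in the starting form, 1.51 Å at the top of the barrier and 1.49 Å in the final form. The angle C2-C10-C1 reads 117° at the top of the barrier, against 121° in the starting form and 120° in the final form.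

The potential was built to copy ωB97M-V in def2-TZVPD. Keep that origin beside the numbers above. One further line for your notes. The passage with C3 facing C9 was not computed.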